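`CO[c:3]1o[cH:7][cH:6][cH:2]1.Clc1ccc(C[CH:5]=[O:4])cc1`

We begin with the ring of six atoms in which the bonds change: C3, C2, C6 and C7 from `COc1ccco1`, and C5 and O4 from `O=CCc1ccc(Cl)cc1`. Here is the whole reaction on the board: `CO[c:3]1o[cH:7][cH:6][cH:2]1.Clc1ccc(C[CH:5]=[O:4])cc1>>CO[C@:3]12O[C@H:7]([CH:6]=[CH:2]1)[O:4][C@@H:5]2Cc1ccc(Cl)cc1`. As drawn, from left to right, this step is a hetero-Diels-Alder reaction of a diene with a heterodienophile. Let us read the drawing slowly. C3 carries the methoxy group and is bonded to the ring oxygen, and C7 is bonded to that same oxygen. Two new bonds appear, C3-C5 and C7-O4. C5-O4 drops to a single bond, C3-C2 drops to a single bond and C6-C7 drops to a single bond, and C2-C6 rises to a double bond. In `CO[C@:3]12[CH:2]=[CH:6][C@H:7]([O:4][C@@H:5]1Cc1ccc(Cl)cc1)O2`, C3 and C7 keep their oxygen, and now C5 and O4 link them as well.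

What do we mean, then, when we say "the barrier" of this step? How high is the saddle point, from which zero do we count it, and at which level of theory? Before any energy, we write up the setting, unless another is named: electronic energy, ωB97M-V/def2-TZVP//B3LYP-D3(BJ)/def2-SVP, the gas phase, with a barrier measured from the separated molecules. The calculation finds a 23.5 kcal/mol barrier in electronic energy above the separated molecules at ωB97M-V/def2-TZVP//B3LYP-D3(BJ)/def2-SVP in the gas phase.

The two partners also meet in a complex, and that minimum is a starting point of its own. Taken from there, the same saddle point carries a 30.6 kcal/mol barrier in electronic energy above the complex of the two partners at ωB97M-V/def2-TZVP//B3LYP-D3(BJ)/def2-SVP in the gas phase. How far apart do the two zeros lie on the level that made the geometries? Counted from the complex of the two partners the barrier in electronic energy at B3LYP-D3(BJ)/def2-SVP in the gas phase is 9.7 kcal/mol higher than counted from the separated molecules. The depth of the complex is no sharp number here: in a double-zeta basis close partners borrow each other's basis functions, and that lowers both the complex and the transition state by a few kcal/mol against the separated molecules.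

Now we leave the structures alone and change the level of theory. One set of structures, the saddle point and the minima on both sides as optimised at B3LYP-D3(BJ)/def2-SVP, gives a barrier in electronic energy above the separated molecules in the gas phase of 20.8 kcal/mol at B3LYP-D3(BJ)/def2-SVP, 24.9 kcal/mol at M06-2X/def2-TZVP, 26.3 kcal/mol at ωB97X-D/def2-TZVP and 23.5 kcal/mol at ωB97M-V/def2-TZVP. We mark two of those steps on the board, each measured from the level of the geometries. In electronic energy in the gas phase, the change from B3LYP-D3(BJ)/def2-SVP to M06-2X/def2-TZVP//B3LYP-D3(BJ)/def2-SVP raises the barrier, counted from the separated molecules, by 4.1 kcal/mol. In electronic energy in the gas phase, the change from B3LYP-D3(BJ)/def2-SVP to ωB97X-D/def2-TZVP//B3LYP-D3(BJ)/def2-SVP raises the barrier, counted from the separated molecules, by 5.5 kcal/mol.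

Where does the step lead? The step ends with an 11.6 kcal/mol reaction energy in electronic energy between the minima at the two ends of the path at B3LYP-D3(BJ)/def2-SVP in the gas phase. The same path has a 4.9 kcal/mol reaction energy in electronic energy between the minima at the two ends of the path at ωB97M-V/def2-TZVP//B3LYP-D3(BJ)/def2-SVP in the gas phase.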